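Notes for later, groups first, read off the drawing: `[CH:1]#[N+:9][NH-:5].C1C[C:3](=[O:4])CCO1>>C1C[C:3]2(CCO1)[NH:5][N:9]=[CH:1][O:4]2`. The step drawn here, read from left to right, is a 1,3-dipolar cycloaddition of a nitrile imine to a carbonyl group.

The nitrile imine here is the bare parent: a chain of three heavy atoms, C1, N9 and N5, with nothing on it but hydrogen. C1 carries one hydrogen and is triple-bonded to N9. N9 carries the formal plus charge and bears no hydrogen. N5 carries the formal minus charge and one hydrogen. Neither end of the chain has a carbon substituent.

The partner is a ketone in a six-membered ring. Its carbonyl carbon C3 holds O4 by a double bond and sits between two methylene groups. Each of those is joined to a further methylene group, and these two meet at the ring oxygen, which stands across the ring from C3. The ring has no other substituent.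

The two ends of the chain go onto the carbonyl group: C1 pairs with O4, and N5 pairs with C3. Two bonds form: C1-O4 and N5-C3. C1-N9 drops to a double bond. O4-C3 drops to a single bond. No bond breaks as drawn, and the hydrogens stay on C1 and N5.

What is new in the product is a five-membered ring of C1, N9, N5, C3 and O4, which shares C3 with the old six-membered ring. C3 now bears O4 and N5 besides its two methylene groups. The product carries no formal charges.

Both barriers count from the separated molecules, at B3LYP-D3(BJ)/def2-SVP, with geometries and harmonic frequencies of that level, as ideal gases at 298.15 K and 1 atm each; in this class two molecules meet at the saddle point. Added here are the changes in zero-point energy and thermal enthalpy and the entropy term, which is minus the temperature times the change in entropy. In electronic energy 7.4 kcal/mol, in free energy 20.4 kcal/mol: this reaction's correction comes to +13.0 kcal/mol. By itself the entropy term is +12.3 kcal/mol: two molecules that moved freely are one unit at the saddle point, and that motion is now vibration. In the 39 reactions counted for this class the median correction is +13.7 kcal/mol, four in five from +12.8 kcal/mol to +14.8 kcal/mol; here it lies inside that range. Adding 13.7 kcal/mol to the electronic barrier of each of these reactions gave the one in free energy to within 1.1 kcal/mol in at least four cases in five: the margin to keep. For this reaction the sum is 21.1 kcal/mol, the computed barrier 20.4 kcal/mol: a gap of 0.7 kcal/mol, inside the margin.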